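Student: How high is the barrier of this step, and how much does that number depend on the level of theory?

Tutor: Start with the structures, `CC(C)(C)[CH:3]=[N+:9]=[N-:7].COC(=O)C[C:6]#[CH:2]>>COC(=O)C[C:6]1=[CH:2][N:7]=[N:9][C@@H:3]1C(C)(C)C`. On the left, C3 carries one hydrogen and a tert-butyl group. It is joined to N9, which is joined in turn to the end nitrogen N7; N9 bears the formal plus charge and N7 the formal minus charge. In the other molecule, C2 is the alkyne end that carries a hydrogen, and C6 carries a methylene group that leads on to the methyl ester. So the tert-butyl group sits directly on a reacting carbon, and the ester group stands one carbon away from C6.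

On the right, C3-C6 forms and N7-C2 forms, so a ring of five atoms closes, made of C3, C6, C2, N7 and N9. C3-N9 drops to a single bond, and C6-C2 goes from a triple bond to a double bond. As drawn, from left to right, this step is a 1,3-dipolar cycloaddition of a diazo compound to an alkyne.

The calculation located the saddle point and the minima on both sides at B3LYP-D3(BJ)/def2-SVP in the gas phase. At the saddle point the reacting atoms form a ring of five atoms. Every other level here is a single point on those structures. How high is the barrier at the level of the geometry? And what do the other levels give for the same saddle point?

Unless the sentence names something else, read every energy as electronic energy at B3LYP-D3(BJ)/def2-SVP in the gas phase and every barrier as measured from the separated molecules. For the barrier, the calculation gives a barrier of 10.7 kcal/mol at B3LYP-D3(BJ)/def2-SVP in the gas phase, in electronic energy, above the separated molecules. Keeping those structures and taking a second basis set with the same functional yields a barrier of 9.0 kcal/mol at B3LYP-D3(BJ)/6-31G(d)//B3LYP-D3(BJ)/def2-SVP in the gas phase, in electronic energy, above the separated molecules. A second functional on the original basis set comes out at a barrier of 10.6 kcal/mol at PBE0-D3(BJ)/def2-SVP//B3LYP-D3(BJ)/def2-SVP in the gas phase, in electronic energy, above the separated molecules. A third functional, with a third basis set, comes out at a barrier of 15.2 kcal/mol at M06-2X/6-311+G(d,p)//B3LYP-D3(BJ)/def2-SVP in the gas phase, in electronic energy, above the separated molecules.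

Now the reaction energies, in the same order. The step as drawn comes with a -59.5 kcal/mol reaction energy at B3LYP-D3(BJ)/def2-SVP in the gas phase, in electronic energy, between the separate, relaxed molecules of the two sides. The second basis set yields a -63.0 kcal/mol reaction energy at B3LYP-D3(BJ)/6-31G(d)//B3LYP-D3(BJ)/def2-SVP in the gas phase, in electronic energy, between the separate, relaxed molecules of the two sides. The second functional yields a -68.0 kcal/mol reaction energy at PBE0-D3(BJ)/def2-SVP//B3LYP-D3(BJ)/def2-SVP in the gas phase, in electronic energy, between the separate, relaxed molecules of the two sides. The third functional yields a -58.2 kcal/mol reaction energy at M06-2X/6-311+G(d,p)//B3LYP-D3(BJ)/def2-SVP in the gas phase, in electronic energy, between the separate, relaxed molecules of the two sides.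

How far does each barrier stand from the one at the level of the geometry? Take the second basis set again: in electronic energy in the gas phase, the change from B3LYP-D3(BJ)/def2-SVP to B3LYP-D3(BJ)/6-31G(d)//B3LYP-D3(BJ)/def2-SVP lowers the barrier, counted from the separated molecules, by 1.7 kcal/mol. For the second functional, in electronic energy in the gas phase, the change from B3LYP-D3(BJ)/def2-SVP to PBE0-D3(BJ)/def2-SVP//B3LYP-D3(BJ)/def2-SVP moves the barrier, counted from the separated molecules, by 0.1 kcal/mol: the two values count as about the same. For the third, in electronic energy in the gas phase, the change from B3LYP-D3(BJ)/def2-SVP to M06-2X/6-311+G(d,p)//B3LYP-D3(BJ)/def2-SVP raises the barrier, counted from the separated molecules, by 4.5 kcal/mol.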